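On seeing the structures, the forecaster pictured a formyl group walking from one carbon to another while a three-membered ring closes beside it. The starting molecule is `C/C(=C\N)C[C@H](N)C=O` and the product is `C[C@]1([C@@H](N)C=O)C[C@@H]1N`; with labels the step reads `C/[C:3](C[C@H:6](N)[CH:7]=O)=[CH:9]\N>>C[C@:3]1([C@@H:9](N)[CH:7]=O)C[C@@H:6]1N`. In the drawn structures C6 carries an amino group and the formyl carbon C7, and a methylene group links C6 to C3. In the product, C6-C3 is a new bond, C7-C9 is a new bond, and C6-C7 is lost. C3, the methylene carbon and C6 then make up a ring of three carbons.

What would have to be known to put a height on such a step? The forecaster mistook C9 for the nucleophilic carbon, which in this enamine is C3, reasoning that nitrogen would push electron density onto C9, and that C7 would take the attack as a carbonyl carbon does. It reasoned that C6 would be released as C7 departs, and that C3 would become able to accept it. The forecaster judged that the amino group on C6 should help only weakly, so that C6 would have to bind C3 about as it gives up C7. The forecaster expected much reorganisation in closing a small ring while an acyl group migrates, with no solvent to steady a polarised saddle point, and it guessed the barrier on those grounds. Both forming bonds were expected to be partly made but still long, and the ring-closing contact was expected to be the longer of the two. The forecaster thought that no single event would dominate, and that the transition state should therefore be central.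

Where do the atoms stand at the saddle point? The reacting atoms there form a ring of four atoms. For the ring-closing contact, the optimised structure has a C6-C3 distance of 2.06 Å at the transition state. The forecast of 2.25 Å for C6-C3 is 0.19 Å longer than the calculated value. What of the bond that receives the formyl carbon? The same structure has a C7-C9 distance of 1.60 Å, against a C7-C9 distance of 1.53 Å at the product end of the path. On this contact, the blind forecast of 2.15 Å for C7-C9 at the transition state is 0.55 Å longer than the calculated value. The bond being given up is found with a C6-C7 distance of 1.96 Å, set beside a C6-C7 distance of 1.52 Å at the reactant end of the path.

Lengths alone leave open how far each bond has changed, and that needs a definition: by bond order is meant the Wiberg bond order in the IAO basis, by charge the IAO charge, at B3LYP-D3(BJ)/def2-SVP. With it, C7-C9 stands at 85% of its change in bond order at the transition state, whereas C6-C3 stands at 29% of its change in bond order. For the breaking bond, C6-C7 stands at 44% of its change in bond order. The alkene bond also needs a number; the calculation finds a C3-C9 bond order of 1.02. Does charge collect anywhere? The calculation has C3 with a charge of -0.08 e at the reactant end of the path and C3 with a charge of 0.18 e at the transition state. For the formyl carbon it has C7 with a charge of 0.25 e at the reactant end of the path and C7 with a charge of 0.16 e at the transition state. As for the sequence, along the path C6-C3 lags behind C7-C9, and the path has a single stage. How does the whole set of bonds balance out? In the calculation the three forming and breaking bonds have made 53% of their change in bond order on average at the transition state. Concerning the place of the saddle point on the path, the blind forecast that the transition state would be central holds: the saddle point is central.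

How high is it, and from where is that counted? The convention comes before any energy: what follows is electronic energy at ωB97M-V/def2-TZVP on geometries from B3LYP-D3(BJ)/def2-SVP in the gas phase wherever nothing else is named, with each barrier counted from the minimum at the reactant end of the path. Across the step the calculation gives an 8.0 kcal/mol reaction energy in electronic energy between the minima at the two ends of the path at ωB97M-V/def2-TZVP//B3LYP-D3(BJ)/def2-SVP in the gas phase. Does the height depend on the functional? One check yields a 63.0 kcal/mol barrier in electronic energy above the minimum at the reactant end of the path at M06-2X/def2-TZVP//B3LYP-D3(BJ)/def2-SVP in the gas phase. The climb itself comes out as a 62.7 kcal/mol barrier in electronic energy above the minimum at the reactant end of the path at ωB97M-V/def2-TZVP//B3LYP-D3(BJ)/def2-SVP in the gas phase. The blind forecast of 48.0 kcal/mol for the barrier in electronic energy above the minimum at the reactant end of the path at ωB97M-V/def2-TZVP//B3LYP-D3(BJ)/def2-SVP in the gas phase lies 14.7 kcal/mol under the calculated value.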